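On the alkene `C/[CH:4]=[CH:9]\CC#N`, C4 carries a methyl group and C9 carries a cyanomethyl group, and the peracid `CC(C)[C:8](=[O:7])[O:10][OH:2]` carries an isopropyl group on C8. We swap that one group for a 4-chlorophenyl group and have `O=C(OO)c1ccc(Cl)cc1`. Written out, the isopropyl reaction is `C/[CH:4]=[CH:9]\CC#N.CC(C)[C:8](=[O:7])[O:10][OH:2]>>C[C@H:4]1[C@@H:9](CC#N)[O:2]1.CC(C)[C:8]([OH:7])=[O:10]`. We read off the drawing that C4-O2, C9-O2 and H2-O7 form, while O2-H2 and O2-O10 break. C8 stands in none of those five bonds, and it sits right next to O7 and O10, which do.

The forecaster reasoned that the 4-chlorophenyl group should withdraw electron density from the carbonyl. It reasoned that O2 would then be a better electrophile and the departing acid a better leaving group. It thought that an isopropyl group would push density toward the carbonyl, with the opposite result for both. The forecaster expected the 4-chlorophenyl member to have the lower barrier, and it guessed a size for the gap between the two.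

We need energies now, and unless something else is named, an energy here is an electronic energy at ωB97M-V/def2-TZVP on geometries from B3LYP-D3(BJ)/def2-SVP in the gas phase and a barrier is counted from the separated molecules. On the direction of the change, the blind forecast that the 4-chlorophenyl member would have the lower barrier holds: the barrier in electronic energy above the separated molecules at ωB97M-V/def2-TZVP//B3LYP-D3(BJ)/def2-SVP in the gas phase for the isopropyl member, 24.2 kcal/mol, is higher than that for the 4-chlorophenyl member, 22.4 kcal/mol. The blind forecast of 2.0 kcal/mol for the gap by which the 4-chlorophenyl member would lie below the other, both barriers taken in electronic energy above the separated molecules at ωB97M-V/def2-TZVP//B3LYP-D3(BJ)/def2-SVP in the gas phase, came out 0.2 kcal/mol too large, which counts as a hit. Member against member, the barrier in electronic energy above the separated molecules at ωB97M-V/def2-TZVP//B3LYP-D3(BJ)/def2-SVP in the gas phase of the isopropyl member lies 1.8 kcal/mol above that of the 4-chlorophenyl member.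

Now the transition states. By bond order is meant the Wiberg bond order in the IAO basis, at B3LYP-D3(BJ)/def2-SVP. The transition state is early in both members. The varied group stands on C8, and O10 is bonded to C8. We take O2-O10 next. Set beside C4-O2, at the transition state of the isopropyl member, O2-O10 is further along than C4-O2, and O2-O10 is further along than C4-O2 at the transition state of the 4-chlorophenyl member. Set beside O2-H2, at the transition state of the isopropyl member, O2-H2 is less advanced than O2-O10, and at the transition state of the 4-chlorophenyl member, O2-O10 is further along than O2-H2.

Then we follow H2 on its way between O2 and O7: O2-H2 at the transition state of the isopropyl member, 1.01 Å, is shorter than H2-O7, 1.59 Å, and O2-H2 at the transition state of the 4-chlorophenyl member, 1.01 Å, is shorter than H2-O7, 1.60 Å. At the alkene we compare the two carbons: C9-O2 at the transition state of the isopropyl member, 1.96 Å, is shorter than C4-O2, 2.21 Å, and C4-O2 at the transition state of the 4-chlorophenyl member, 2.21 Å, is longer than C9-O2, 1.99 Å. Putting the two members side by side, the two members are about the same in the C4-O2 distance, the C9-O2 distance, the H2-O7 distance, the O2-H2 distance, the O2-O10 distance, the mean share of their change in bond order that the several forming and breaking bonds have made and the synchronicity, all at the transition state.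

For the end of the step, the reaction energy in electronic energy between the separate, relaxed molecules of the two sides at ωB97M-V/def2-TZVP//B3LYP-D3(BJ)/def2-SVP in the gas phase for the 4-chlorophenyl member, -53.0 kcal/mol, is lower than that for the isopropyl member, -51.7 kcal/mol. We close with another pair of barriers: the barrier in electronic energy above the separated molecules at B3LYP-D3(BJ)/def2-SVP in the gas phase for the 4-chlorophenyl member, 11.0 kcal/mol, and that for the isopropyl member, 11.8 kcal/mol, are about the same.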